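How close can somebody come to the barrier and the transition state of this step with nothing but the structures to look at?

Let us begin with what the forecaster could see, and what not. It had the structures, the bonds that change, the level of theory, the medium and the question put to it. It had no number of the calculation at all, and every length and energy in its answer had to come from reasoning.

Here is the step as drawn: `C1CC1[N+:5](=[CH2:3])[O-:1].C[C:6](CO)=[CH2:2]>>C[C@@:6]1(CO)[O:1][N:5](C2CC2)[CH2:3][CH2:2]1`. The step drawn here, read from left to right, is a 1,3-dipolar cycloaddition of a nitrone to an alkene. Partner A is `[CH2:3]=[N+:5]([O-:1])C1CC1`, which bears O1, C3 and N5, and partner B is `[CH2:2]=[C:6](C)CO`, which bears C2 and C6.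

Read the labels one at a time. In partner A, N5 carries the cyclopropyl ring, a double bond to the methylene carbon C3 and a single bond to O1, with a formal positive charge on N5 and a formal negative charge on O1. In partner B, C2 is the unsubstituted methylene end of the double bond, and C6 at the other end carries a methyl group and a hydroxymethyl group. Two bonds form, C3-C2 and O1-C6, and a five-membered ring closes through O1, N5, C3, C2 and C6.

Now follow the reasoning from there. The forecaster reasoned that the methyl and hydroxymethyl groups on C6 would have to be pushed aside as O1 approached. The forecaster concluded that O1-C6 should trail, and it expected a transition state with C3-C2 the shorter forming bond and O1-C6 the longer one. The forecaster thought that the hydroxyl group might reach weakly toward O1 in the complex of the two partners. That contact should steady the complex slightly and should add a small amount to a barrier counted from it. The forecaster pictured both forming bonds still long at the saddle point and the step strongly exothermic. From that it concluded that the transition state should be early. The forecaster guessed a figure for the barrier and a length for each forming bond.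

Now to the calculation, beginning with geometry. The optimised structure has C3-C2 at 2.14 Å at the transition state. The forecast of 2.15 Å for C3-C2 came out 0.01 Å too long, which counts as a hit. Turning to the oxygen end of the new ring, the same structure has O1-C6 at 2.22 Å. The forecast of 2.35 Å for O1-C6 came out 0.13 Å too long, which counts as a hit. Next on the path come C3-C2 at 1.54 Å at the product end of the path and O1-C6 at 1.46 Å.

Motion across the saddle point shows up as a single imaginary frequency of 391i cm-1. Of the stretching of the two forming bonds in the imaginary mode, C3-C2 makes up 67%. Along the path the bonds change in one stage.

Energies are the next question. What follows is electronic energy at ωB97M-V/def2-TZVP on geometries from B3LYP-D3(BJ)/def2-SVP in the gas phase, with each barrier counted from the complex of the two partners, wherever nothing else is named. This step's numbers are for its endo transition state. For the step as a whole, the calculation gives a reaction energy of -27.3 kcal/mol in electronic energy between the minima at the two ends of the path at ωB97M-V/def2-TZVP//B3LYP-D3(BJ)/def2-SVP in the gas phase. Reaching the saddle point means bending both partners out of their relaxed shapes, and the electronic distortion energy of partner A at B3LYP-D3(BJ)/def2-SVP in the gas phase, 18.9 kcal/mol, is larger than that of partner B, 9.2 kcal/mol. The 18.9 kcal/mol of electronic energy to distort partner A, the 9.2 kcal/mol of electronic energy to distort partner B and the electronic interaction energy of -22.1 kcal/mol between them add up to the barrier of 6.0 kcal/mol in electronic energy above the separated molecules at B3LYP-D3(BJ)/def2-SVP in the gas phase. Next comes a barrier of 19.4 kcal/mol in electronic energy above the complex of the two partners at ωB97M-V/def2-TZVP//B3LYP-D3(BJ)/def2-SVP in the gas phase. The blind forecast of 15.5 kcal/mol for the barrier in electronic energy above the complex of the two partners at ωB97M-V/def2-TZVP//B3LYP-D3(BJ)/def2-SVP in the gas phase came out 3.9 kcal/mol too low.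

One convention before the last question: bond orders are Wiberg bond orders in the IAO basis and charges are IAO charges, at B3LYP-D3(BJ)/def2-SVP. Begin with the charges, atom by atom. The calculation sets -0.24 e on C3 at the reactant end of the path beside -0.18 e on C3 at the transition state. For the oxygen end it sets -0.49 e on O1 at the reactant end of the path beside -0.48 e on O1 at the transition state. Between the partners, partner A has taken up 0.03 e of charge at the transition state, and partner B has given up 0.03 e of charge at the transition state.

How far have the bonds come, then? The transition state has C3-C2 with a bond order of 0.42 at the transition state and O1-C6 with a bond order of 0.28. Within the old framework it has C3-N5 with a bond order of 1.36, C2-C6 with a bond order of 1.50 and N5-O1 with a bond order of 1.18. C3-C2 stands at 42% of its change in bond order, and O1-C6 stands at 31% of its change in bond order. The two forming bonds have made 37% of their change in bond order on average. That brings us to the position of the transition state on the path: the blind forecast that the transition state would be early holds: the saddle point is early.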